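`CC(C)(C)[C@@H:5]([CH:3]=[CH2:1])[O:2][C:4](C)=[CH2:9]`

Take the structure group by group, and begin at the oxygen. O2 is an ether oxygen with two carbon neighbours, C5 and C4. C5 is a stereocentre: it carries a hydrogen, a tert-butyl group and a vinyl group, whose inner carbon is C3 and whose terminal methylene is C1. C4 carries a methyl group and is double-bonded to a second terminal methylene, C9. The whole reaction, as drawn, is `CC(C)(C)[C@@H:5]([CH:3]=[CH2:1])[O:2][C:4](C)=[CH2:9]>>CC(C)(C)/[CH:5]=[CH:3]/[CH2:1][CH2:9][C:4](C)=[O:2]`.

What do you see when you read across the arrow? In the reactant, C1 and C9 stand apart, and the path between them runs through C3, C5, O2 and C4. In the product, C1 and C9 are joined, and they are the two methylene groups between the carbonyl carbon and the alkene. So which bonds must change? One carbon-carbon bond forms between those two ends, one carbon-oxygen bond breaks at the carbon that bears the tert-butyl group, and both double bonds shift along the chain.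

What becomes of the oxygen? It ends as the carbonyl oxygen of a methyl ketone, and C4 keeps its methyl group. What becomes of the tert-butyl group? It stays on C5, which is now an alkene carbon, so the stereocentre is gone, and the product is drawn as the trans alkene. Neither the methyl group nor the tert-butyl group takes part in any bond change. Both structures are open chains, with no ring anywhere as drawn. At the saddle point, the reacting atoms form a ring of six atoms, and the calculation finds that ring in a boat shape.

How high is this saddle point?

Each number in a solvent rests on single points at the gas-phase geometries, in electronic energy at B3LYP-D3(BJ)/def2-SVP, and is set against the gas phase; the barrier is counted from the minimum at the reactant end of the path; up to 0.5 kcal/mol counts as about the same. The calculation gives this rearrangement a barrier of 27.5 kcal/mol in the gas phase. The conductor-like model lowers the barrier by 1.2 kcal/mol in acetonitrile and lowers it by 0.6 kcal/mol in toluene. SMD lowers the barrier by 1.0 kcal/mol in acetonitrile and lowers it by 0.6 kcal/mol in toluene. The conductor-like model and SMD lie within 0.5 kcal/mol of each other in the barrier, for each solvent. The charges are IAO charges. The labelled atoms are the six of the chain as drawn, namely C1 and C3 of the vinyl group, C5 with its tert-butyl group, O2, and C4 and C9 of the isopropenyl group: C9-C1 forms, O2-C5 breaks, C4-O2 rises to a double bond, C5-C3 rises to a double bond, C9-C4 drops to a single bond, and C3-C1 drops to a single bond. The labelled atoms bear about as much charge, whatever its sign, at the transition state as at the reactant end of the path. Take 100 steps computed alike whose labelled atoms bear about as much charge, signs aside, at the transition state: acetonitrile in the conductor-like model lowers the barrier in 51 of them, leaves it about the same in 33 and raises it in 16; this step is among the 51 with the lower barrier; in SMD acetonitrile lowers this step's barrier.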